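I start from the drawing. The step in front of me is `CC[n:7]1[n:1][c:3](-c2ccc(Br)cc2)[o:5][c:4]1=O>>CC[N-:7][N+:1]#[C:3]c1ccc(Br)cc1.O=[C:4]=[O:5]`. The left-hand structure is a five-membered ring. The ring holds two nitrogens, one oxygen and two carbons. N7 carries the ethyl group and is bonded to N1 and C4. C3 carries the bromophenyl ring and is bonded to N1 and O5. C4 carries the carbonyl oxygen and is bonded to O5 and N7. O5 links C3 and C4. N1 bears only its two ring neighbours, N7 and C3.

The step drawn here, read from left to right, is a loss of carbon dioxide from a 1,3,4-oxadiazol-2(3H)-one to a nitrile imine.

Now the right-hand side. I see `CC[N-:7][N+:1]#[C:3]c1ccc(Br)cc1` and `O=[C:4]=[O:5]`. O5 and C4 end up in the small molecule, along with the carbonyl oxygen. N7, N1 and C3 remain joined in a chain in the other fragment. The ethyl group and the bromophenyl ring carry over from left to right as they are. As drawn, N7 has a formal negative charge, N1 has a formal positive charge, and C3 and N1 share a triple bond. So two ring bonds must break: C3-O5 and N7-C4.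

What I still lack is the timing of the two breaks and the height of the path. Both need the calculation. I need a measure for the bonds. The bond orders are of Wiberg's kind, in the IAO basis. I also fix the energy scale. Barriers are counted from the minimum at the reactant end of the path; unless something else is named they are given in electronic energy, in the gas phase, at B3LYP-D3(BJ)/def2-SVP.

I look at C3-O5 and N7-C4 now. At 2% of the stretch of the path in which the bonds change the electronic energy at B3LYP-D3(BJ)/def2-SVP in the gas phase is 14.8 kcal/mol above the minimum at the reactant end of the path, with C3-O5 at 1.51 Å (bond order 0.95), N7-C4 at 1.38 Å (1.11).

Do C3-O5 and N7-C4 change together, or one after the other? Along the path C3-O5 changes before N7-C4. I pin that to positions on the path. C3-O5 is half changed at 27% of the stretch of the path in which the bonds change, and N7-C4 is half changed at 58% of that stretch. Along the path the bonds change in one stage.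

Where does the transition state lie? The transition state lies at 55% of the stretch of the path in which the bonds change. Judged by how far the bond changes have come at the transition state, 68% on average (under 40% early, over 60% late), the transition state is late; the per cent of the stretch says where it lies on the way, which is another measure. At the transition state, C3-O5 is further along than N7-C4.

How high is that saddle point? The calculation gives a barrier of 54.9 kcal/mol in electronic energy above the minimum at the reactant end of the path at B3LYP-D3(BJ)/def2-SVP in the gas phase. Right beside it stands a barrier of 60.8 kcal/mol in electronic energy above the minimum at the reactant end of the path at ωB97M-V/def2-TZVP//B3LYP-D3(BJ)/def2-SVP in the gas phase.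

Now I read C3-O5 and N7-C4 there. At 55% of the stretch of the path in which the bonds change the electronic energy at B3LYP-D3(BJ)/def2-SVP in the gas phase is 54.9 kcal/mol above the minimum at the reactant end of the path, with C3-O5 at 2.48 Å (bond order 0.11), N7-C4 at 1.66 Å (0.62). At 55% of that stretch the path is not yet at its end: the energy there lies 12.2 kcal/mol above the minimum at the product end of the path. The whole step carries a 42.7 kcal/mol reaction energy in electronic energy between the minima at the two ends of the path at B3LYP-D3(BJ)/def2-SVP in the gas phase.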